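Let us begin with the ring of atoms in which the bonds change, and write the step on the board as drawn: `C[CH:7]=[N+:6]=[N-:5].C1COC([C:3]#[N:2])O1>>C[C@@H:7]1[N:6]=[N:5][N:2]=[C:3]1C1OCCO1`. As drawn, from left to right, this step is a 1,3-dipolar cycloaddition of a diazo compound to a nitrile.

Reading the drawing, we take C7, N6 and N5 from the diazo compound, and C3 and N2 from the cyano group of the nitrile. At the saddle point these five reacting atoms form the ring. Two bonds form, C7-C3 and N5-N2. C7-N6 is drawn double on the left and single on the right, and C3-N2 is drawn triple on the left and double on the right. The methyl group stands on C7 on both sides of the arrow, and the ring with two oxygen atoms stands on C3.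

We locate the saddle point and the minima on both sides at B3LYP-D3(BJ)/def2-SVP. Those structures stay as they are, and the two other levels, M06-2X/6-311+G(d,p) and ωB97M-V/def2-TZVP, are single points on them. So what do we ask? What does each change of level do to the barrier, how high is this saddle point at each level, and what energy separates the two sides of the arrow?

Barriers are counted from the separated molecules; unless something else is named they are given in electronic energy, in the gas phase, at B3LYP-D3(BJ)/def2-SVP. Take the first single-point level. In the calculation, going from B3LYP-D3(BJ)/def2-SVP to M06-2X/6-311+G(d,p)//B3LYP-D3(BJ)/def2-SVP, in electronic energy in the gas phase, raises the barrier, counted from the separated molecules, by 2.9 kcal/mol. Then we turn to the other single point, where going from B3LYP-D3(BJ)/def2-SVP to ωB97M-V/def2-TZVP//B3LYP-D3(BJ)/def2-SVP, in electronic energy in the gas phase, raises the barrier, counted from the separated molecules, by 3.8 kcal/mol.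

And the barriers themselves? In the computed energies, with the saddle point and the minima on both sides kept as optimised at B3LYP-D3(BJ)/def2-SVP, the barrier in electronic energy above the separated molecules in the gas phase comes to 10.7 kcal/mol at B3LYP-D3(BJ)/def2-SVP, 13.6 kcal/mol at M06-2X/6-311+G(d,p) and 14.5 kcal/mol at ωB97M-V/def2-TZVP.

Now the two sides of the arrow, with the diazo compound and the nitrile on the left and the product on the right. On the level of our geometries, the calculation has a -16.9 kcal/mol reaction energy in electronic energy between the separate, relaxed molecules of the two sides at B3LYP-D3(BJ)/def2-SVP in the gas phase. The next single point brings a -17.9 kcal/mol reaction energy in electronic energy between the separate, relaxed molecules of the two sides at M06-2X/6-311+G(d,p)//B3LYP-D3(BJ)/def2-SVP in the gas phase. Our remaining single point comes to a -20.2 kcal/mol reaction energy in electronic energy between the separate, relaxed molecules of the two sides at ωB97M-V/def2-TZVP//B3LYP-D3(BJ)/def2-SVP in the gas phase.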